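The bonds to make and break can be read from `CO[B:6](OC)[CH2:9][CH:4]=[CH2:3].C[CH:2]=[O:8]>>CO[B:6](OC)[O:8][C@H:2](C)[CH2:3][CH:4]=[CH2:9]`: C3-C2 forms, B6-O8 forms, and C9-B6 breaks. The step drawn here, read from left to right, is an allylboration of an aldehyde. The boron partner is `[CH2:3]=[CH:4][CH2:9][B:6](OC)OC`, dimethyl allylboronate. Its B6 carries two methoxy groups and a three-carbon allyl chain, attached through the methylene carbon C9. C9 is bonded to C4, and C4 is joined by a double bond to C3, the terminal methylene of the chain. The aldehyde is `C[CH:2]=[O:8]`, acetaldehyde. Its carbonyl carbon C2 carries a methyl group and one hydrogen and is doubly bonded to O8. The new carbon-carbon bond C3-C2 joins the aldehyde carbon to the end of the allyl chain that carries no boron, and C9, the carbon that held boron, takes no new partner. The new B6-O8 bond ties the carbonyl oxygen to boron. Along the chain the double bond changes place: C3-C4 drops to a single bond and C4-C9 rises to a double bond. In the aldehyde, O8-C2 drops to a single bond. At the transition state the reacting atoms B6, O8, C2, C3, C4 and C9 form a ring of six atoms, in the shape of a boat. The product is `[CH2:9]=[CH:4][CH2:3][C@@H:2](C)[O:8][B:6](OC)OC`: B6 now bears three oxygens, the two methoxy groups and O8, and C2 is a stereocentre bearing a methyl group, a hydrogen, O8 and C3, while C4-C9 is the new terminal alkene. The geometries come from B3LYP-D3(BJ)/def2-SVP; the barriers, electronic energies in the gas phase, count from the separated molecules. 6.1 kcal/mol at B3LYP-D3(BJ)/def2-SVP, 12.0 kcal/mol at ωB97M-V/def2-TZVP: this step's barrier moves by +5.9 kcal/mol between the two. Over 70 steps of the class, computed alike, that change has a median of +7.0 kcal/mol; its middle eight tenths run from +5.5 kcal/mol to +8.9 kcal/mol: this step lies inside that span. Add the class's median to a barrier at B3LYP-D3(BJ)/def2-SVP: in eight of ten or more of these steps the sum lay within 1.9 kcal/mol of the barrier at ωB97M-V/def2-TZVP; on a next step of the class allow for as much. On this step itself 6.1 kcal/mol with the median added gives 13.1 kcal/mol, 1.1 kcal/mol from the 12.0 kcal/mol at ωB97M-V/def2-TZVP: within that allowance; with nothing added the two barriers lie 5.9 kcal/mol apart; this step is one of the 70 steps counted.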